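Student: How much does the barrier of this hydrogen shift depend on the level of theory?

Tutor: Let us begin with the bonds that have to be made and broken, and for those we need the drawing: `C=[C:3]=[C:2](O)[CH:1]=O>>C=[CH:3][C:2](O)=[C:1]=O`. C3-H1 forms and C1-H1 breaks. In the reactant, H1 is bonded to C1, the carbon of the carbonyl group, and C3 is the middle carbon of a chain of three carbons joined by two double bonds: the methylene end, C3 and C2. In the product, the former H1 is bonded to C3. Two other bonds change in the same step: C2-C1 rises to a double bond and C2-C3 drops to a single bond. The hydroxyl group stays on C2, the oxygen stays on C1, and C3 keeps its double bond to the methylene end. At the saddle point the reacting atoms C3, C2, C1 and H1 form a ring of four atoms.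

The saddle point and the minima on both sides were optimised at B3LYP-D3(BJ)/def2-SVP in the gas phase. The other two levels, B3LYP/def2-SVP and M06-2X/def2-TZVP, are single points on those geometries.

Your question now splits into three. What does each change of level do to the barrier of this one saddle point? How high is the barrier at each level? And what energy separates the two ends of the path?

Energies are given in electronic energy at B3LYP-D3(BJ)/def2-SVP in the gas phase, unless something else is named, and a barrier is counted from the minimum at the reactant end of the path.

Take the shifts ahead of the barriers, and begin with the single point that keeps the basis set. For this saddle point, going from B3LYP-D3(BJ)/def2-SVP to B3LYP/def2-SVP//B3LYP-D3(BJ)/def2-SVP, in electronic energy in the gas phase, moves the barrier, counted from the minimum at the reactant end of the path, by 0.2 kcal/mol, which counts as about the same. Now the second single point, which has another functional and another basis set. Going from B3LYP-D3(BJ)/def2-SVP to M06-2X/def2-TZVP//B3LYP-D3(BJ)/def2-SVP, in electronic energy in the gas phase, raises the barrier, counted from the minimum at the reactant end of the path, by 5.9 kcal/mol.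

With the shifts in hand, how high is the barrier itself at each level? With the saddle point and the minima on both sides kept as optimised at B3LYP-D3(BJ)/def2-SVP, the barrier in electronic energy above the minimum at the reactant end of the path in the gas phase comes to 49.6 kcal/mol at B3LYP-D3(BJ)/def2-SVP, 49.7 kcal/mol at B3LYP/def2-SVP and 55.5 kcal/mol at M06-2X/def2-TZVP.

Now the two ends of the path, reactant minimum against product minimum. For this pair, the calculation arrives at a reaction energy in electronic energy between the minima at the two ends of the path at B3LYP-D3(BJ)/def2-SVP in the gas phase that comes to -5.5 kcal/mol. Beside it stands a reaction energy in electronic energy between the minima at the two ends of the path at B3LYP/def2-SVP//B3LYP-D3(BJ)/def2-SVP in the gas phase that comes to -5.1 kcal/mol. The same two minima also yield a reaction energy in electronic energy between the minima at the two ends of the path at M06-2X/def2-TZVP//B3LYP-D3(BJ)/def2-SVP in the gas phase that comes to -5.6 kcal/mol.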